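The bonds to be made in `Br[C:2]#[N+:7][O-:6].O=C1C=C(Br)C(=O)[CH:3]=[CH:8]1>>O=C1C=C(Br)C(=O)[C@@H:3]2[C:2](Br)=[N:7][O:6][C@H:8]12` are C2-C3 and O6-C8, and no bond of the drawing breaks. The step drawn here, read from left to right, is a 1,3-dipolar cycloaddition of a nitrile oxide to an alkene. In the nitrile oxide `[O-:6][N+:7]#[C:2]Br`, C2 bears a bromine atom and is bonded to N7, which carries a formal positive charge and is bonded to O6, which carries a formal negative charge. The alkene `O=C1[CH:8]=[CH:3]C(=O)C(Br)=C1` is a bromobenzoquinone: a six-membered ring with two carbonyl groups opposite each other and two carbon-carbon double bonds. One of these has a bromine atom on one of its carbons; the other, C3-C8, has one hydrogen atom on each carbon. C3 is bonded to the carbonyl carbon next to the bromine-bearing carbon, and C8 to the other carbonyl carbon. C2-N7 is drawn triple in the nitrile oxide and double in the product, and C3-C8 drops to a single bond. The product `O=C1C(Br)=CC(=O)[C@H:8]2[O:6][N:7]=[C:2](Br)[C@@H:3]12` has a new five-membered ring of C2, N7, O6, C8 and C3, fused to the six-membered ring at C3-C8, and it carries no formal charges. A barrier is counted from the separated molecules; the structures are the gas-phase ones throughout, and a solvent model is laid on them in single-point calculations; every barrier here is an electronic energy at B3LYP-D3(BJ)/def2-SVP. For this step a barrier of 2.1 kcal/mol in the gas phase stands beside one of 2.8 kcal/mol in a conductor-like polarizable continuum model of toluene, a shift of +0.7 kcal/mol with the change of medium. Looking at all 1,540 counted steps of this class, the barrier shifts by a median of +0.9 kcal/mol, in eight of ten steps by +0.5 kcal/mol to +1.5 kcal/mol; this step, itself counted, lies within that span. Should a further step of the class come up, the barrier in the gas phase plus 0.9 kcal/mol serves as the estimate of the one in the conductor-like model of toluene; that estimate has a margin of 0.6 kcal/mol, the farthest that the span runs from its median; that margin is on the change of medium alone; at 0.6 kcal/mol the margin is over half of the median's 0.9 kcal/mol: the rule says which way the barrier shifts rather than how far. Carried out on this step, the rule gives 2.1 kcal/mol plus 0.9 kcal/mol, that is 3.0 kcal/mol, while the conductor-like model of toluene gives 2.8 kcal/mol, so that 0.2 kcal/mol lies between the two, inside the margin; with nothing added the gap would be 0.7 kcal/mol.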